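The bonds that have to be made and broken can be read from the labelled reaction `CC=[C:7]=[O:2].C[C:8](Cl)=[C:6]=O>>C/C=[C:7]1\[O:2][C:6](=O)[C@@:8]1(C)Cl`. Two bonds form. C8-C7 forms between the carbon of `C[C:8](Cl)=[C:6]=O` that carries the methyl group and the chlorine and the central carbon of `CC=[C:7]=[O:2]`. C6-O2 forms between the central carbon of `C[C:8](Cl)=[C:6]=O` and the oxygen of `CC=[C:7]=[O:2]`. Neither old bond is cut entirely: C8-C6 drops to a single bond, and C7-O2 drops to a single bond. The product `C/C=[C:7]1\[O:2][C:6](=O)[C@@:8]1(C)Cl` therefore holds a four-membered ring of C7, O2, C6 and C8. The oxygen on C6 stays a carbonyl oxygen, and C7 keeps its double bond to the carbon bearing the other methyl group, now outside the ring.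

The step drawn here, read from left to right, is a [2+2] cycloaddition of two ketenes to a 4-alkylidene beta-lactone (the diketene type).

The saddle point and the minima on both sides were optimised at B3LYP-D3(BJ)/def2-SVP. The two other levels, B3LYP-D3(BJ)/def2-TZVP and PBE0-D3(BJ)/def2-TZVP, are single points on those geometries. How high is the barrier at the level of the geometry? What do the two single-point levels give for this same saddle point, and how far apart do the numbers lie?

In what follows, barriers are counted from the separated molecules; unless something else is named they are given in electronic energy, in the gas phase, at B3LYP-D3(BJ)/def2-SVP. The calculation assigns the optimised saddle point a barrier in electronic energy above the separated molecules at B3LYP-D3(BJ)/def2-SVP in the gas phase that comes to 14.6 kcal/mol. The next single point in the sequence returns a barrier in electronic energy above the separated molecules at B3LYP-D3(BJ)/def2-TZVP//B3LYP-D3(BJ)/def2-SVP in the gas phase that comes to 17.3 kcal/mol. The remaining single point returns a barrier in electronic energy above the separated molecules at PBE0-D3(BJ)/def2-TZVP//B3LYP-D3(BJ)/def2-SVP in the gas phase that comes to 14.2 kcal/mol.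

Now the reaction energies, taken over the whole step from the two ketenes to the ring. The conversion carries a -36.2 kcal/mol reaction energy in electronic energy between the separate, relaxed molecules of the two sides at B3LYP-D3(BJ)/def2-SVP in the gas phase. In the next single point the same conversion carries a -29.8 kcal/mol reaction energy in electronic energy between the separate, relaxed molecules of the two sides at B3LYP-D3(BJ)/def2-TZVP//B3LYP-D3(BJ)/def2-SVP in the gas phase. The remaining single point assigns it a -38.6 kcal/mol reaction energy in electronic energy between the separate, relaxed molecules of the two sides at PBE0-D3(BJ)/def2-TZVP//B3LYP-D3(BJ)/def2-SVP in the gas phase.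

What remains is the size and direction of each shift in the barrier against the level on which the geometry was found, taken in the same sequence. For the next single point, going from B3LYP-D3(BJ)/def2-SVP to B3LYP-D3(BJ)/def2-TZVP//B3LYP-D3(BJ)/def2-SVP, in electronic energy in the gas phase, raises the barrier, counted from the separated molecules, by 2.7 kcal/mol. For the remaining single point, going from B3LYP-D3(BJ)/def2-SVP to PBE0-D3(BJ)/def2-TZVP//B3LYP-D3(BJ)/def2-SVP, in electronic energy in the gas phase, moves the barrier, counted from the separated molecules, by 0.4 kcal/mol, which counts as about the same.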